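The forecaster pictured `COC(OC)[C@@H:8]([C:1](C)=[O:6])[SiH:5](C)C>>COC(OC)/[CH:8]=[C:1](\C)[O:6][SiH:5](C)C` as a single unimolecular move in which Si5 would bridge C8 and O6. The step drawn here, read from left to right, is a 1,3-shift of a silyl group from carbon to oxygen.

Read the drawings as a chemist would. On the left, Si5 is bonded to C8, to two methyl groups and to one hydrogen. C8 also carries a hydrogen, the carbon with the two methoxy groups, and C1. C1 bears a methyl group and a double bond to O6. On the right, Si5 is bonded to O6. Both sides hold the same atoms, so nothing enters or leaves. Si5-C8 breaks and Si5-O6 forms, C1-O6 drops to a single bond, and C8-C1 rises to a double bond. The carbon with the two methoxy groups stays on C8, and the methyl group stays on C1.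

The forecaster assumed that both bonds would change in one concerted passage through a cyclic arrangement. Silicon should become roughly pentacoordinate on the way across. The forecaster argued that swapping a silicon-carbon bond for a much stronger silicon-oxygen bond would release energy. Two methyl groups and one hydrogen should leave silicon open enough to take on the extra contact. The forecaster judged that the tight cyclic arrangement and its orbital demands would still exact a price, and that heat alone should be enough to pay it. At the transition state, the breaking bond should be stretched past its normal length. The forming bond should still be long next to a normal silicon-oxygen bond. The forecaster reasoned that the released energy would pull the transition state toward the reactant side. It reasoned that the cyclic geometry would force both partial bonds to develop. The forecaster concluded that the transition state would be central.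

Now the calculation, beginning with the motion across the top of the path. The optimised structure there has a single imaginary frequency of 366i cm-1. Of the stretching of the two forming and breaking bonds in the imaginary mode, Si5-C8 makes up 58%.

How far does the silicon-carbon bond stretch? Computed geometries show an Si5-C8 distance of 1.93 Å at the reactant end of the path and then an Si5-C8 distance of 2.27 Å at the transition state. The forecast of 2.30 Å for Si5-C8 came out 0.03 Å too long, which counts as a hit.

How long is the new contact at oxygen? On the oxygen side, the calculation shows an Si5-O6 distance of 1.69 Å at the product end of the path. The optimised structure has an Si5-O6 distance of 1.96 Å at the transition state. The forecast of 2.02 Å for Si5-O6 came out 0.06 Å too long, which counts as a hit.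

How far have the bonds come at the top? The charges are IAO charges and the bond orders are of Wiberg's kind, in the IAO basis, at B3LYP-D3(BJ)/def2-SVP. Around silicon, the calculation has Si5-O6 with a bond order of 0.44 at the transition state and Si5-C8 with a bond order of 0.38. Within the carbon and oxygen framework, the structure carries C8-C1 with a bond order of 1.31 and C1-O6 with a bond order of 1.41. Si5-O6 stands at 56% of its change in bond order, and Si5-C8 stands at 54% of its change in bond order. On average the two forming and breaking bonds stand at 55% of their change in bond order, with a synchronicity of 0.98 at the transition state. The blind forecast that the transition state would be central holds: the saddle point is central.

Where do the charges stand on the three atoms at the heart of the move? The atom that travels shows Si5 with a charge of 0.95 e at the reactant end of the path and Si5 with a charge of 1.05 e at the transition state. The carbon it leaves shows C8 with a charge of -0.44 e at the reactant end of the path and C8 with a charge of -0.41 e at the transition state. The oxygen it heads for shows O6 with a charge of -0.41 e at the reactant end of the path and O6 with a charge of -0.48 e at the transition state. Along the path the bonds change in one stage.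

That leaves the energy, which is what a chemist planning to heat this compound wants to hear about. Barriers are counted from the reactant at its lowest located minimum; unless something else is named they are given in electronic energy, in the gas phase, at ωB97M-V/def2-TZVP//B3LYP-D3(BJ)/def2-SVP. Between the two sides, the calculation finds a -6.0 kcal/mol reaction energy in electronic energy between the separate, relaxed molecules of the two sides at ωB97M-V/def2-TZVP//B3LYP-D3(BJ)/def2-SVP in the gas phase. For the climb, it has a barrier in electronic energy above the reactant at its lowest located minimum at ωB97M-V/def2-TZVP//B3LYP-D3(BJ)/def2-SVP in the gas phase that comes to 30.3 kcal/mol. The blind forecast of 28.0 kcal/mol for the barrier in electronic energy above the reactant at its lowest located minimum at ωB97M-V/def2-TZVP//B3LYP-D3(BJ)/def2-SVP in the gas phase came out 2.3 kcal/mol too low.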